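Two bonds are at stake in `CC/[C:5](=[N:8]\c1ccoc1)[N:9](C)[C:6](C)=O>>CC/[C:5]([N:8](c1ccoc1)[C:6](C)=O)=[N:9]\C`: C6-N8 forms and C6-N9 breaks. C6 is the carbonyl carbon of the acetyl group. On the left it is bonded to N9, which also carries a methyl group, while N8 carries the furan ring and is doubly bonded to C5, the carbon with the ethyl group. On the right the acetyl group is bonded to N8, beside the furan ring, and N9 keeps its methyl group. C5 stays bonded to both nitrogens. N9-C5 rises to a double bond and C5-N8 drops to a single bond. The step drawn here, read from left to right, is a 1,3-shift of an acyl group between the two nitrogens of an amidine.

The saddle point and the minima on both sides of it were optimised at B3LYP-D3(BJ)/def2-SVP in the gas phase. Every other level in this text is a single point on those geometries. How high does the saddle point stand above the reactant? How far does that number differ from one level to another? And how large is the energy gap between the two ends of the step? Unless something else is named, an energy here is an electronic energy at B3LYP-D3(BJ)/def2-SVP in the gas phase and a barrier is counted from the reactant at its lowest located minimum.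

Three other levels stand beside the geometry's own. What does going to B3LYP/6-31G(d) do to the barrier? From B3LYP-D3(BJ)/def2-SVP to B3LYP/6-31G(d)//B3LYP-D3(BJ)/def2-SVP the barrier, counted from the reactant at its lowest located minimum, moves by 0.0 kcal/mol: the two values count as about the same; both barriers are in electronic energy in the gas phase.

The next single point keeps that basis set and changes the functional. Which shift comes with M06-2X/6-31G(d)? With B3LYP-D3(BJ)/def2-SVP as the reference, M06-2X/6-31G(d)//B3LYP-D3(BJ)/def2-SVP gives a barrier, counted from the reactant at its lowest located minimum, that is 3.4 kcal/mol higher, in electronic energy in the gas phase.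

The last single point changes functional and basis set in one stroke. Which shift comes with ωB97X-D/6-311+G(d,p)? With B3LYP-D3(BJ)/def2-SVP as the reference, ωB97X-D/6-311+G(d,p)//B3LYP-D3(BJ)/def2-SVP gives a barrier, counted from the reactant at its lowest located minimum, that is 1.2 kcal/mol lower, in electronic energy in the gas phase.

With the shifts told, what are the barriers themselves? With the saddle point and the minima on both sides kept as optimised at B3LYP-D3(BJ)/def2-SVP, the barrier in electronic energy above the reactant at its lowest located minimum in the gas phase comes to 30.0 kcal/mol at B3LYP-D3(BJ)/def2-SVP, 30.0 kcal/mol at B3LYP/6-31G(d), 33.4 kcal/mol at M06-2X/6-31G(d) and 28.8 kcal/mol at ωB97X-D/6-311+G(d,p).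

One question remains: what separates the two ends of the step, the acetyl group on N9 and the acetyl group on N8? The calculation assigns the step a 4.2 kcal/mol reaction energy at B3LYP-D3(BJ)/def2-SVP in the gas phase, in electronic energy, between the reactant and the product, each at its lowest located minimum. Beside it stands a 5.0 kcal/mol reaction energy at B3LYP/6-31G(d)//B3LYP-D3(BJ)/def2-SVP in the gas phase, in electronic energy, between the reactant and the product, each at its lowest located minimum. Next come a 3.2 kcal/mol reaction energy at M06-2X/6-31G(d)//B3LYP-D3(BJ)/def2-SVP in the gas phase, in electronic energy, between the reactant and the product, each at its lowest located minimum and a 2.3 kcal/mol reaction energy at ωB97X-D/6-311+G(d,p)//B3LYP-D3(BJ)/def2-SVP in the gas phase, in electronic energy, between the reactant and the product, each at its lowest located minimum.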